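What do the drawn structures alone say? In `C/[CH:5]=[C:1](N)/[CH:6]=[C:3](/C)N` four carbons stand in a chain: C5, C1, C6, C3. C5 is an end of the chain and bears a methyl group and a hydrogen. C1 bears an amino group. C6 bears a hydrogen alone. C3, the other end, bears both a methyl group and an amino group. As drawn, C1-C5 and C3-C6 are double bonds and C1-C6 is the single bond that joins them.

In the product `C[CH:5]1[C:1](N)=[CH:6][C:3]1(C)N` the two ends are linked, so a ring of four carbons has closed. C3-C5 forms. C1-C5 drops to a single bond, and so does C3-C6. C1-C6 rises to a double bond. At the saddle point the reacting atoms form a ring of four atoms.

A sceptic asks what has to be fixed before any energy means something. Which level, which medium, which kind of energy, counted from where? For what comes next, the level is B3LYP-D3(BJ)/def2-SVP in the gas phase and the energies are given in electronic energy, unless something else is named; a barrier is counted from the minimum at the reactant end of the path.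

How high is the climb to the saddle point at the level that found the geometries? The closure shows a barrier in electronic energy above the minimum at the reactant end of the path at B3LYP-D3(BJ)/def2-SVP in the gas phase that comes to 50.5 kcal/mol. And where does the product lie against the open chain? The computed answer is a 15.3 kcal/mol reaction energy in electronic energy between the minima at the two ends of the path at B3LYP-D3(BJ)/def2-SVP in the gas phase.

What remains of these numbers when the dispersion term is left out? A single point then yields a barrier in electronic energy above the minimum at the reactant end of the path at B3LYP/def2-SVP//B3LYP-D3(BJ)/def2-SVP in the gas phase that comes to 51.6 kcal/mol. The same single points put the ring closure at a 16.2 kcal/mol reaction energy in electronic energy between the minima at the two ends of the path at B3LYP/def2-SVP//B3LYP-D3(BJ)/def2-SVP in the gas phase. As for the term itself, at B3LYP-D3(BJ)/def2-SVP, in electronic energy, the D3(BJ) dispersion term lowers the barrier, counted from the minimum at the reactant end of the path, by 1.1 kcal/mol.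

What does a level with another name and another basis set say of the same closure? Here the calculation finds a barrier in electronic energy above the minimum at the reactant end of the path at M06-2X/def2-TZVP//B3LYP-D3(BJ)/def2-SVP in the gas phase that comes to 52.6 kcal/mol. For the two ends of the path it has a 13.5 kcal/mol reaction energy in electronic energy between the minima at the two ends of the path at M06-2X/def2-TZVP//B3LYP-D3(BJ)/def2-SVP in the gas phase. How does this barrier stand against the one at the geometry's own level? Set side by side, in electronic energy in the gas phase, the change from B3LYP-D3(BJ)/def2-SVP to M06-2X/def2-TZVP//B3LYP-D3(BJ)/def2-SVP raises the barrier, counted from the minimum at the reactant end of the path, by 2.1 kcal/mol.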